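`C/[CH:4]=[NH+:7]\[C-:9](N)C#N.[CH4:6]`

The bonds to make and break run among C4, N7, C9, C6 and H6 in this step: `C/[CH:4]=[NH+:7]\[C-:9](N)C#N.[CH4:6]>>C[CH:4]([NH:7][CH:9](N)C#N)[CH3:6]`. The bonds that change in this step: a carbon-carbon bond forms, a carbon-hydrogen bond forms, a carbon-hydrogen bond breaks and a carbon-nitrogen double bond becomes a single bond; the members of its class, steps that start from two molecules, drawn from a public data set and recomputed here, share this pattern. The sorting looks at the changing bonds and at which of them share an atom, at nothing beyond in the molecules; the members hold up to 9 non-hydrogen atoms. One molecule, `C/[CH:4]=[NH+:7]\[C-:9](N)C#N`, is neutral overall and is drawn with two formal charges on adjacent atoms: plus on N7, minus on C9. A double bond joins C4 and N7, and a single bond joins N7 and C9. C4 bears a methyl group and one hydrogen. N7 bears one hydrogen. C9 bears an amino group and a cyano group, and as drawn it has no hydrogen. The other molecule, `[CH4:6]`, is methane: C6 with four hydrogens, one of which is H6. Methane supplies both new ends, H6 and its own methyl group, as C6-H6 breaks. C9-H6 forms at the negative end of the first partner, and C4-C6 forms at the far end of the double bond, where C4-N7 drops to a single bond. In the product, `C[CH:4]([CH3:6])[NH:7][CH:9](N)C#N`, both formal charges are gone. C4 now bears two methyl groups, which makes an isopropyl group on N7, and N7 is a neutral amine nitrogen. C9 now bears the former H6.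

Barriers from the separated molecules, in electronic energy, in the gas phase, on geometries optimised at B3LYP-D3(BJ)/def2-SVP. From M06-2X/def2-TZVP to ωB97M-V/def2-TZVP this step's barrier goes from 45.6 kcal/mol to 43.4 kcal/mol: by -2.2 kcal/mol. Eight of ten of the 54 steps of its class computed alike show a move between -2.1 kcal/mol and -0.5 kcal/mol, with a median of -1.4 kcal/mol: this step lies under the lower end of that span. The barrier at M06-2X/def2-TZVP with the class's median added came within 0.9 kcal/mol of the barrier at ωB97M-V/def2-TZVP in eight of ten or more of these steps: allow for as much on a next step of the class. Taken as it is, this step's barrier at M06-2X/def2-TZVP misses the one at ωB97M-V/def2-TZVP by 2.2 kcal/mol; once the median is added the distance is 0.8 kcal/mol (the sum: 44.2 kcal/mol): within the allowance; that allowance is the span's longer side from the median: a step can lie beyond the end nearer the median and within the allowance. This step is itself among the 54 steps counted.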